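`C/[C:8]([C:4]#N)=[C:6](\N)[N:7](C)C`

Student: What does it do to the barrier of this fragmentation when one methyl group on N7 is swapped for an amino group?

Tutor: Start with the drawn structures. The methyl member is `C/[C:8]([C:4]#N)=[C:6](\N)[N:7](C)C`, and the amino member is `C/[C:8]([C:4]#N)=[C:6](\N)[N:7](C)N`. In both, C8 carries a methyl group and the cyano carbon C4, and C6 carries an amino group and N7. The reaction of the methyl member is `C/[C:8]([C:4]#N)=[C:6](\N)[N:7](C)C>>C[N:7](C)[C:4]#N.C[C:8]#[C:6]N`. The bond N7-C4 forms, while C8-C4 breaks and N7-C6 breaks. The reacting atoms N7, C4, C8 and C6 make a ring of four atoms at the transition state. The group that varies sits directly on N7, an atom that takes part in two of these changes.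

What would one say from the structures alone? The forecaster reasoned that a lone pair next to the attacking one on N7 would push that pair up in energy and make it more willing to reach for C4. It also thought that the hydrazine-type nitrogen would donate less into the alkene, so that N7-C6 should be easier to stretch. The forecaster expected the amino member to have the lower barrier, and it judged that the gap should be clear but not dramatic.

For the energies one convention applies: barriers are counted from the minimum at the reactant end of the path; unless something else is named they are given in electronic energy, in the gas phase, at ωB97M-V/def2-TZVP//B3LYP-D3(BJ)/def2-SVP. On the order of the two members, the blind forecast that the amino member would have the lower barrier holds: the barrier in electronic energy above the minimum at the reactant end of the path at ωB97M-V/def2-TZVP//B3LYP-D3(BJ)/def2-SVP in the gas phase for the amino member, 89.0 kcal/mol, is lower than that for the methyl member, 91.2 kcal/mol. Set side by side, the barrier in electronic energy above the minimum at the reactant end of the path at ωB97M-V/def2-TZVP//B3LYP-D3(BJ)/def2-SVP in the gas phase of the amino member lies 2.2 kcal/mol below that of the methyl member. The blind forecast of 3.0 kcal/mol for the gap by which the amino member would lie below the other, both barriers taken in electronic energy above the minimum at the reactant end of the path at ωB97M-V/def2-TZVP//B3LYP-D3(BJ)/def2-SVP in the gas phase, came out 0.8 kcal/mol too large, which counts as a hit.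

Now look at the two transition states, bond by bond. A word on the measure: the bond orders are of Wiberg's kind, in the IAO basis, at B3LYP-D3(BJ)/def2-SVP. The varied group stands on N7. The bonds to ask about are those of N7, set against C8-C4. In the calculation, at the transition state of the methyl member, N7-C4 is further along than C8-C4, and at the transition state of the methyl member, C8-C4 is less advanced than N7-C6. Turning to the other reactant, N7-C4 is further along than C8-C4 at the transition state of the amino member, and N7-C6 is further along than C8-C4 at the transition state of the amino member. As for the place on the path, the transition state is central in both members. Across the pair, the two members are about the same in the mean share of their change in bond order that the three forming and breaking bonds have made, the share of its change in bond order that N7-C4 has made, the share of its change in bond order that C8-C4 has made, the share of its change in bond order that N7-C6 has made and the synchronicity, all at the transition state.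

Where does the step end? The products are `CN(C)C#N` or `CN(N)C#N`, each with `CC#CN`, and the reaction energy in electronic energy between the minima at the two ends of the path at ωB97M-V/def2-TZVP//B3LYP-D3(BJ)/def2-SVP in the gas phase for the amino member, 50.4 kcal/mol, is higher than that for the methyl member, 48.0 kcal/mol.

The geometries' own level comes next. There the methyl reactant shows a barrier of 87.6 kcal/mol in electronic energy above the minimum at the reactant end of the path at B3LYP-D3(BJ)/def2-SVP in the gas phase for the methyl member. Its partner in the pair shows a barrier of 86.3 kcal/mol in electronic energy above the minimum at the reactant end of the path at B3LYP-D3(BJ)/def2-SVP in the gas phase for the amino member.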